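How high is the barrier to turning the amide bond at the end of this long side chain? The molecule is drawn here: `c1(c(nc(nc1C(OC)=O)C(C)(C)N[C:1](=O)[C:5](=[O:2])[N:4]([CH2:6]C)[CH2:7][CH3:3])OC)OC(c1ccccc1)=O`

No bond forms or breaks: this is a turn around the bond from carbon to nitrogen of a tertiary amide. The moving bond is C5-N4. C5 carries the carbonyl oxygen O2 and is bonded to C1, a second carbonyl carbon. From C1 the chain runs through a secondary amide nitrogen to a carbon bearing two methyl groups, and that carbon sits on a pyrimidine ring. The ring also holds a methyl ester, a methoxy group and a benzoyloxy group, all of them remote from the moving bond. N4 carries two ethyl groups, one attached through C6 and the other through C7, which ends in C3. The source of both geometries and energies is OrbMol v2, which is a neural network potential.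

The drawing leaves several questions open. Where do the two ethyl groups go during the turn? Does C5-N4 stretch at the top of the barrier, and does N4 keep its shape there? Does the ethyl group on C7 stay still while the bond turns? How do the two ends compare in energy?

C6 and C7 trade places: C6 is on the side of O2 in the starting form, C7 in the final form. The torsion angle O2-C5-N4-C6 passes from about 5° through 66° at the top of the barrier to about -170°. The dihedral angle O2-C5-N4-C7 passes from about -165° through -66° at the top of the barrier to about 0°. At the top of the barrier C6 and C7 straddle the carbonyl plane and lean toward O2. C5-N4 comes to 1.41 Å at the top of the barrier, against 1.34 Å in the starting form and 1.34 Å in the final form. C5-C1 passes from 1.54 Å through 1.55 Å at the top of the barrier to 1.54 Å. The angle sum at N4 goes from 359° in the starting form to about 340° at the top of the barrier and to 359° in the final form. The group joined through N4-C7 turns as well, and the dihedral angle C6-N4-C7-C3 reads 168° at the top of the barrier, against about -105° in the starting form and about 90° in the final form.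

Now the energies. Counting starts at the starting form, with gas-phase electronic energy, except where stated. The turn about C5-N4 requires a 20.3 kcal/mol barrier in electronic energy. The path started from one starting conformer. The same path carries a free energy barrier of 19.7 kcal/mol at 298 K and one atmosphere (Grimme's treatment of low modes). Just one of the two paths over the top was calculated. C6 and C7 are alike in the drawing, so any gap between the ends comes from the shape of the rest. The end minus the start comes to 0.1 kcal/mol in electronic energy, and the two count as level, while in free energy at 298 K the end lies at -0.4 kcal/mol against the start. OrbMol v2 approximates ωB97M-V with def2-TZVPD.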